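The bonds at stake lie around a hydride and an amine proton, in a step where a chlorinated chromanone carrying a furyl group meets a ruthenium hydride complex: `Clc1ccc2c(c1)[C:2](=[O:6])C[C@@H](c1ccco1)O2.[RuH:4]<-1<-2<-3<-4<-5<-6(<-[cH]7[c]1([cH]5[c]2([cH]3[c]47C)C)C)[N](S(C)(=O)=O)CC[NH2:5]6>>Clc1ccc2c(c1)[C@H:2]([OH:6])C[C@@H](c1ccco1)O2.[Ru:4]1<-2<-3<-4<-5<-6(<-[c]7(C)[cH]6[c]5([cH]2[c]3(C)[cH]47)C)[NH:5]CC[N]1S(=O)(=O)C`. By the drawing, C2-H4 and O6-H5 form while Ru4-H4 and N5-H5 break. As drawn, the step is a transfer of two hydrogens, one from ruthenium and one from nitrogen, to a carbonyl group. The ligands of Ru4 at the start include mesitylene and a mesylated ethylenediamine. The origin of both geometries and energies is a neural network potential, OrbMol v2. Ru4 carries H4 directly, and N5, the diamine nitrogen bonded to Ru4, holds H5. Arrows in the drawing mark ligand atoms that lend electrons to the metal, and neighbouring carbons with arrows are held side-on as one unit. At the start and at the end the two drawn molecules lie together as one complex. This is one step of the cycle, from a complex taken as formed. C2 is bonded to O6, to a methylene group and to the chlorinated benzene ring, and the former H4, Ru4, N5, H5, O6 and C2 together close a six-membered ring. The aromatic ring on C2 faces the ring ligand of Ru4, and the opposite arrangement was not computed.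

The forecaster was given the structures, the type of step, the method and a remark on the start, but no number. The forecaster read the step as concerted but uneven, with H4 pushed from Ru4 to C2 and H5 delivered from N5 to O6, the hydride leading and the proton lagging. It reasoned that the electron-rich mesitylene made the hydride readier to leave, while the mesyl group on the far nitrogen drained the metal, lessened this push and left the proton on N5 fairly acidic, which helped O6 gain early hydrogen-bond support. It judged the ketone a modest acceptor, as C2 is conjugated with the aryl ring and the ortho ring oxygen feeds the carbonyl, a conjugation given up as C2 pyramidalises, with the chlorine withdrawing only weakly. The forecaster also expected a stabilising contact between the hydrogens of the mesitylene and the aromatic ring on C2, lowering the saddle point somewhat. Starting from a hydrogen-bonded encounter minimum, it expected a small barrier. It reasoned that the new carbon-hydrogen and oxygen-hydrogen bonds were set against lost conjugation and an unsaturated metal amide, only partly rescued by donation from the nitrogens and hydrogen bonding from the alcohol, and it expected a slightly uphill step. At the saddle point it expected H4 to be partly transferred, with the bond from Ru4 stretched modestly beyond its usual length and C2-H4 still long.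

OrbMol v2 aims to copy ωB97M-V/def2-TZVPD, and a small network trained at this level on similar steps corrected its electronic energies. Zero-point energy is left out of the electronic energies, while a hydrogen moves in this step. The scale is gas-phase electronic energy, from the starting form. The step costs a 20.3 kcal/mol barrier. Only one starting arrangement and conformer of the partners was followed. Counted from the start, the final form is 10.0 kcal/mol higher, leaving a return barrier of 10.3 kcal/mol. Set beside the forecast, the guess for the barrier, 9.0 kcal/mol, proved 11.3 kcal/mol too low. The forecast of 3.0 kcal/mol for end minus start ended up 7.0 kcal/mol too low.

The hydride still bridges metal and carbon at the saddle point, nearer to carbon, while the proton is on the move. C2-H4 comes to 1.20 Å in the transition state, and Ru4-H4 stands at 1.91 Å at the saddle. N5-H5 is 1.17 Å in the transition state, and O6-H5 stands at 1.34 Å in the transition structure. At the transition state O6-C2 comes to 1.33 Å, and at the saddle point Ru4-N5 reads 2.09 Å. At the transition state the angle Ru4-H4-C2 comes to 155°, and at the transition state the angle N5-H5-O6 comes to 167°. On the geometry, the guess of 1.55 Å for C2-H4 at the saddle was 0.35 Å too long. The guess for Ru4-H4 in the transition state, 1.73 Å, turned out 0.18 Å too short. No bond lengths are given for the start and the end, as too few were checked. The path runs through to the alcohol, and it is less sure that no ion pair, with the hydride alone moved, lies on the way behind a saddle point of its own.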